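`O=[S:7]1(=O)[CH2:4][CH:9]=[CH:8][C@H:5]1C1CCCC1`

Bonds that change: C4-S7 breaks and C5-S7 breaks, and that is all the breaking there is. The starting material is `O=[S:7]1(=O)[CH2:4][CH:9]=[CH:8][C@H:5]1C1CCCC1`, a five-membered ring holding S7, C4, C9, C8 and C5, with a cyclopentyl group on C5 and two oxygens on S7. When both carbon-sulfur bonds go, S7 leaves with its oxygens as `O=[S:7]=O`, and the four carbons stay behind as the open chain `C1CCC(/[CH:5]=[CH:8]/[CH:9]=[CH2:4])C1`. Along that chain the double bonds are redrawn: C4-C9 rises to a double bond, C8-C5 rises to a double bond, and C9-C8 drops to a single bond. No new bond is made between heavy atoms; one molecule becomes two.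

Note to self on the set-up: the saddle point and the minima on both sides were optimised at B3LYP-D3(BJ)/def2-SVP in the gas phase, and every other level is a single point on those structures. Convention for what comes next: the level is B3LYP-D3(BJ)/def2-SVP in the gas phase and the energies are given in electronic energy, unless something else is named; a barrier is counted from the reactant at its lowest located minimum.

Questions to carry through. How far does the barrier of this one step differ when the level is changed? Which way does each change go?

Shifts, taking the levels in turn. To start, going from B3LYP-D3(BJ)/def2-SVP to M06-2X/6-311+G(d,p)//B3LYP-D3(BJ)/def2-SVP, in electronic energy in the gas phase, raises the barrier, counted from the reactant at its lowest located minimum, by 7.7 kcal/mol. Next in my notes, going from B3LYP-D3(BJ)/def2-SVP to M06-2X/def2-TZVP//B3LYP-D3(BJ)/def2-SVP, in electronic energy in the gas phase, raises the barrier, counted from the reactant at its lowest located minimum, by 10.4 kcal/mol. For the remaining level, going from B3LYP-D3(BJ)/def2-SVP to ωB97X-D/def2-SVP//B3LYP-D3(BJ)/def2-SVP, in electronic energy in the gas phase, raises the barrier, counted from the reactant at its lowest located minimum, by 8.5 kcal/mol.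

How high is the barrier itself in each case, same order of levels? As computed, with the saddle point and the minima on both sides kept as optimised at B3LYP-D3(BJ)/def2-SVP, the barrier in electronic energy above the reactant at its lowest located minimum in the gas phase comes to 18.2 kcal/mol at B3LYP-D3(BJ)/def2-SVP, 25.9 kcal/mol at M06-2X/6-311+G(d,p), 28.6 kcal/mol at M06-2X/def2-TZVP and 26.7 kcal/mol at ωB97X-D/def2-SVP.

What does the fragmentation cost between the separated species? At the geometry's own level the calculation finds a reaction energy in electronic energy between the separate, relaxed molecules of the two sides at B3LYP-D3(BJ)/def2-SVP in the gas phase that comes to 9.7 kcal/mol. The next entry in my notes is a reaction energy in electronic energy between the separate, relaxed molecules of the two sides at M06-2X/6-311+G(d,p)//B3LYP-D3(BJ)/def2-SVP in the gas phase that comes to 13.9 kcal/mol. Then comes a reaction energy in electronic energy between the separate, relaxed molecules of the two sides at M06-2X/def2-TZVP//B3LYP-D3(BJ)/def2-SVP in the gas phase that comes to 15.6 kcal/mol. The remaining single point yields a reaction energy in electronic energy between the separate, relaxed molecules of the two sides at ωB97X-D/def2-SVP//B3LYP-D3(BJ)/def2-SVP in the gas phase that comes to 13.1 kcal/mol.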